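`O=c1o[cH:5][c:9](-c2ccccc2)[cH:6][cH:4]1.C[C:2]#[CH:7]>>C[C:2]1=[CH:7][C@H:4]2C(=O)O[C@@H:5]1[C:9](c1ccccc1)=[CH:6]2`

`O=c1o[cH:5][c:9](-c2ccccc2)[cH:6][cH:4]1.FC(F)(F)[C:2]#[CH:7]>>O=C1O[C@@H:5]2[C:9](c3ccccc3)=[CH:6][C@H:4]1[CH:7]=[C:2]2C(F)(F)F`

Each of the two reactions drawn here, read from left to right, is a Diels-Alder reaction of a 2-pyrone with an alkyne.

One change separates the two structures: the group on C2 of the alkyne is methyl in the methyl member and trifluoromethyl in the trifluoromethyl member. The pyrone `O=c1[cH:4][cH:6][c:9](-c2ccccc2)[cH:5]o1` is the same molecule in both: a six-membered ring of one oxygen and five carbons, with a lactone carbonyl, C4 on the carbonyl carbon, C5 on the ring oxygen, and C6 and C9 between them. A phenyl group sits on C9. The four-carbon stretch C4, C6, C9, C5 is the diene part. The alkyne is terminal, with a hydrogen on C7.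

Two bonds form in both members, C4-C7 and C5-C2, and no bond breaks. As drawn in the products, C6-C9 is a double bond, C4-C6 and C9-C5 are single bonds, and C7-C2 is a double bond where the reactant has a triple bond.

Note for later: the varied group stands directly on a reacting atom. C2 is the alkyne end that bonds to C5.

Each product is a bicyclic lactone: C4 and C5 are the bridgeheads, linked by three two-atom bridges, namely the lactone unit, C6-C9 and C7-C2. The methyl member gives `CC1=C[C@@H]2C=C(c3ccccc3)[C@H]1OC2=O`, the trifluoromethyl member `O=C1O[C@@H]2C(c3ccccc3)=C[C@H]1C=C2C(F)(F)F`.

Both members' barriers are counted from the separated molecules; two barriers that lie 1.0 kcal/mol or less apart count as too close to call; the energies at both levels rest on the geometries optimised at B3LYP-D3(BJ)/def2-SVP; the barriers are told in electronic energy, in the gas phase.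

At B3LYP-D3(BJ)/def2-SVP the calculation gives 18.9 kcal/mol for the methyl member and 12.8 kcal/mol for the trifluoromethyl member: the two lie 6.1 kcal/mol apart, and the trifluoromethyl member has the lower barrier.

At ωB97M-V/def2-TZVP the barrier is 22.6 kcal/mol for the methyl member and 17.2 kcal/mol for the trifluoromethyl member; the gap is 5.4 kcal/mol, and the lower barrier is the trifluoromethyl member's.

With the change of level the methyl member's barrier moves by +3.7 kcal/mol and the trifluoromethyl member's by +4.4 kcal/mol; the trifluoromethyl member's barrier less the methyl member's makes a gap of -6.1 kcal/mol before the change and of -5.4 kcal/mol after, a move of 0.7 kcal/mol.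

With 533 pairs of 315 reactions of this class counted, the same change of level moves a barrier by 4.6 kcal/mol in the median and a pair's gap by 0.6 kcal/mol, sizes without sign; eight of ten gaps move by 1.4 kcal/mol or less; where the gap is called at B3LYP-D3(BJ)/def2-SVP, in 344 pairs, the order holds at ωB97M-V/def2-TZVP in 251, turns in 14 and is too close to call in 79; this pair is among those counted.

Where a further pair of the class comes in, the estimate of the gap at ωB97M-V/def2-TZVP is the gap at B3LYP-D3(BJ)/def2-SVP, to within 1.4 kcal/mol in eight cases of ten; the barriers themselves move at least twice as far: 4.6 kcal/mol in the median against 0.6 kcal/mol; the 1.4 kcal/mol comes from the spread of the gaps' moves and holds nothing of the error of either level.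

The gap of this pair moves by 0.7 kcal/mol, which lies within the 1.4 kcal/mol of eight in ten; the trifluoromethyl member has the lower barrier at B3LYP-D3(BJ)/def2-SVP and at ωB97M-V/def2-TZVP alike: the order holds.

How often such an estimate holds was counted on some computed cases of the class; for further cases it may hold less often.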